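`COC/[CH:2]=[CH:4]/[CH:9]=[CH2:7].O=C[C:1](F)=[CH2:8]`

One position changes through this series: C2, a carbon at one terminus of a chain of four carbons with alternating double and single bonds. Five groups are tried on it: methoxymethyl, cyclopropyl, 2-furyl, trifluoromethyl and acetoxy. What do the five reactions share, what separates them as drawn, and how high is each barrier?

The shared part comes from the drawing. The methoxymethyl case reads `COC/[CH:2]=[CH:4]/[CH:9]=[CH2:7].O=C[C:1](F)=[CH2:8]>>COC[C@H:2]1[CH:4]=[CH:9][CH2:7][CH2:8][C@:1]1(F)C=O`. The partners are the diene `[CH2:7]=[CH:9]/[CH:4]=[CH:2]/COC` and the dienophile `[CH2:8]=[C:1](F)C=O`, and this same dienophile, with fluorine and a formyl group on C1, meets every diene of the series. In all five, C7-C8 forms and C2-C1 forms, and a ring of six atoms closes. C9-C4 rises to a double bond. C7-C9 drops to a single bond, C4-C2 drops to a single bond and C8-C1 drops to a single bond. The drawn product `COC[C@H:2]1[CH:4]=[CH:9][CH2:7][CH2:8][C@:1]1(F)C=O` has a ring of six carbons, with fluorine and the formyl group on C1 and the methoxymethyl group on C2.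

Where does the varied group stand relative to these changes? It stands on C2 itself, one of the two diene carbons that take up a new bond. The other such carbon, C7, carries two hydrogens. The atom of the group that is joined to C2 therefore sits directly beside the reacting atoms, and C1, with its fluorine and formyl group, is the carbon that bonds to C2. The acetoxy product `CC(=O)O[C@@H]1C=CCC[C@@]1(F)C=O` shows this neighbourhood in the finished ring.

How do the five sort as drawn? The atom that joins the group to C2 gives the plainest division. In `[CH2:7]=[CH:9]/[CH:4]=[CH:2]/COC`, `[CH2:7]=[CH:9]/[CH:4]=[CH:2]/C1CC1`, `[CH2:7]=[CH:9]/[CH:4]=[CH:2]/c1ccco1` and `[CH2:7]=[CH:9]/[CH:4]=[CH:2]/C(F)(F)F` this atom is carbon; in `[CH2:7]=[CH:9]/[CH:4]=[CH:2]/OC(C)=O` it is oxygen, and that oxygen carries a carbonyl carbon with a methyl group. Among the groups joined through carbon, two are rings: the cyclopropyl group, with three carbons, and the 2-furyl group, with five ring atoms, one of them oxygen. The ring carbon of the 2-furyl group that is joined to C2 is itself part of a double bond. The trifluoromethyl group has three fluorines on the carbon joined to C2, and the methoxymethyl group has a methylene carbon there, bonded to an oxygen that carries a methyl group.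

How high is the barrier for each group? Energies are given in electronic energy at ωB97M-V/def2-TZVP//B3LYP-D3(BJ)/def2-SVP in the gas phase and a barrier is counted from the separated molecules, unless something else is named. The members are compared by their exo transition states, and the endo ones are left out. Setting neighbours side by side, the barrier in electronic energy above the separated molecules at ωB97M-V/def2-TZVP//B3LYP-D3(BJ)/def2-SVP in the gas phase for the methoxymethyl member, 17.4 kcal/mol, and that for the cyclopropyl member, 16.8 kcal/mol, are about the same. The barrier in electronic energy above the separated molecules at ωB97M-V/def2-TZVP//B3LYP-D3(BJ)/def2-SVP in the gas phase for the trifluoromethyl member, 19.3 kcal/mol, is higher than that for the 2-furyl member, 16.1 kcal/mol. In the calculation, the acetoxy diene, the one member joined through oxygen, comes out with a barrier for the acetoxy member of 18.7 kcal/mol in electronic energy above the separated molecules at ωB97M-V/def2-TZVP//B3LYP-D3(BJ)/def2-SVP in the gas phase. The five members cover a range of 3.2 kcal/mol between the lowest and the highest value of the barrier in electronic energy above the separated molecules at ωB97M-V/def2-TZVP//B3LYP-D3(BJ)/def2-SVP in the gas phase in the series.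

Which other quantity changes from member to member along with these barriers? The energy of the whole step is the plainest one to set beside them. Every member turns the same drawn bonds into the same kind of ring, and the group on C2 is what differs between the reactions. The members stand in rising order of the reaction energy in electronic energy between the separate, relaxed molecules of the two sides at ωB97M-V/def2-TZVP//B3LYP-D3(BJ)/def2-SVP in the gas phase: the methoxymethyl member, -50.8 kcal/mol; the cyclopropyl member, -48.0 kcal/mol, and the trifluoromethyl member, -48.0 kcal/mol, and the acetoxy member, -47.1 kcal/mol, about the same; the 2-furyl member, -44.0 kcal/mol. Does the reaction energy go along with the barrier here?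

Among the five members, in three of the five pairs that differ in both, the lower barrier in electronic energy above the separated molecules at ωB97M-V/def2-TZVP//B3LYP-D3(BJ)/def2-SVP in the gas phase goes with the higher reaction energy between the separate, relaxed molecules of the two sides, in the other two with the lower: the two do not go one way together; in two further pairs the barrier differs though the reaction energy does not.

Now to the new bonds at the transition state. By bond order is meant the Wiberg bond order in the IAO basis, by charge the IAO charge, at B3LYP-D3(BJ)/def2-SVP. Where on the path does the transition state stand, and which of the two new bonds has come further? The transition state is early in all five members. C7-C8 stands at 48% of its change in bond order at the transition state of the 2-furyl member, while C2-C1 stands at 13% of its change in bond order. Turning to the methoxymethyl group, C7-C8 stands at 45% of its change in bond order at the transition state of the methoxymethyl member, and C2-C1 stands at 21% of its change in bond order. At the transition state of the acetoxy member, C7-C8 is further along than C2-C1. In figures, C7-C8 stands at 50% of its change in bond order at the transition state of the acetoxy member, and C2-C1 stands at 17% of its change in bond order. The two remaining groups answer the same question: at the transition state of the trifluoromethyl member, C2-C1 is less advanced than C7-C8, and C7-C8 is further along than C2-C1 at the transition state of the cyclopropyl member.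

How long is the forming bond away from the group at that point? The optimised structures stand in rising order of the length of C7-C8 at the transition state: the acetoxy member, 1.99 Å, and the cyclopropyl member, 1.99 Å, and the 2-furyl member, 2.01 Å, and the trifluoromethyl member, 2.02 Å, about the same; the methoxymethyl member, 2.06 Å.

The remaining question goes to the atoms at the other new bond, the one that touches the varied group. What charges do they carry at the transition state? On the dienophile side, the calculation shows C1 with a charge of 0.24 e at the transition state of the trifluoromethyl member and C1 with a charge of 0.20 e at the transition state of the acetoxy member. On the diene side, the members stand in rising order of the charge on C2 at the transition state: the trifluoromethyl member, -0.20 e; the 2-furyl member, -0.13 e, and the methoxymethyl member, -0.12 e, about the same; the cyclopropyl member, -0.08 e; the acetoxy member, 0.07 e. Does the charge on C2 go along with the barrier here?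

Among the five members, in three of the six pairs that differ in both, the lower barrier in electronic energy above the separated molecules at ωB97M-V/def2-TZVP//B3LYP-D3(BJ)/def2-SVP in the gas phase goes with the more negative charge on C2 at the transition state, in the other three with the more positive: the two do not go one way together; in one further pair the barrier differs though that charge does not.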